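`C[C:2](=O)[O:4]/[CH:6]=[CH:9]\[CH:7]=[N:1]\c1ccc(Br)cc1>>C[C:2](=O)[N:1](c1ccc(Br)cc1)/[CH:7]=[CH:9]\[CH:6]=[O:4]`

`C[C:2](=O)[O:4]/[CH:6]=[CH:9]\[CH:7]=[N:1]\c1ccccc1>>C[C:2](=O)[N:1](c1ccccc1)/[CH:7]=[CH:9]\[CH:6]=[O:4]`

The pair shown is made of two reactions of a single class: from left to right as drawn, a 1,5-shift of an acyl group from oxygen to nitrogen each time.

Both the bromo member and the hydrogen member are built on the same chain of five atoms, O4, C6, C9, C7 and N1, and each carries one acetyl group with C2 as its carbonyl carbon, along with a benzene ring on N1. On the left-hand side of each reaction, C2 is bonded to O4, giving an enol ester at one end of the chain. C6 and C9 share a double bond, C9 and C7 a single bond, and C7 and N1 a double bond, giving an imine at the other end of the chain. On the right-hand side, N1 is an amide nitrogen bonded to C2, C7 and the ring, and O4 is the oxygen of an aldehyde whose carbon is C6. The new bond is N1-C2, and O4-C2 is lost. C7-C9 rises to a double bond and C6-O4 rises to a double bond, while N1-C7 drops to a single bond and C9-C6 drops to a single bond. The one group that differs stands on the benzene ring: the bromo member has a bromine atom on the ring carbon opposite the carbon bonded to N1, and the hydrogen member has a hydrogen atom there. This position is the same on the left-hand and right-hand sides. The group stands on no atom whose bonds change and next to none: it lies further off, across the ring from N1.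

Lower means further towards the negative; at 1.0 kcal/mol or less apart, two reaction energies are too close to call; what is compared throughout is the reaction energy at B3LYP-D3(BJ)/def2-SVP in the gas phase; for both members the reaction energy is taken between the reactant and the product, each at its lowest located minimum, right-hand side less left-hand side; the structures of reactants and products were optimised once, at B3LYP-D3(BJ)/def2-SVP, and their harmonic frequencies come from that level too; free energy is meant at 298.15 K, with each molecule as an ideal gas at 1 atm. For the reaction energy in electronic energy the calculation returns -1.6 kcal/mol for the bromo member and -2.5 kcal/mol for the hydrogen member: a difference of 0.9 kcal/mol, too close to call. Taken in free energy, the reaction energy is -0.7 kcal/mol in the bromo member's case and -1.9 kcal/mol in the hydrogen member's; the difference comes to 1.2 kcal/mol, and the lower value belongs to the hydrogen member. The difference, the hydrogen member's reaction energy less the bromo member's, is what a formal exchange would cost or give: the hydrogen member's reaction forwards together with the bromo member's backwards. The step from electronic energy to free energy changes the reaction energy of the bromo member by +0.9 kcal/mol and that of the hydrogen member by +0.6 kcal/mol; with its sign, the difference is -0.9 kcal/mol before and -1.2 kcal/mol after the change, 0.3 kcal/mol apart. Within the class (168 counted pairs from 147 reactions), one reaction energy shifts by 1.5 kcal/mol and a pair's difference by 0.6 kcal/mol (median sizes); in eight pairs out of ten the difference changes by 1.1 kcal/mol at most; 107 pairs can be ranked in electronic energy, and in free energy the ranking is unchanged in 98, reversed in none and lost, as too close, in 9; this pair was itself counted. If a further pair from the class is to be judged, carry the difference in electronic energy over unchanged; eight times out of ten the difference in free energy lies within 1.1 kcal/mol of that; in 98 of the 107 ranked pairs the lower member stays the same; one reaction energy alone shifts by 1.5 kcal/mol in the median, at least double the 0.6 kcal/mol of a difference; the accuracy of the harmonic treatment is not what these counts test. Held against that rule, this pair's difference changes by 0.3 kcal/mol, within the rule's 1.1 kcal/mol; the call is too close in electronic energy; in free energy the lower reaction energy belongs to the hydrogen member.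

How often such an estimate holds was counted on some computed cases of the class; for further cases it may hold less often.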